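Here is the step as drawn, and you start by reading off the groups at its reacting atoms: `CCC[N:7]=[C:4]=NC.[O:2]=[CH:9][OH:3]>>CCC[NH:7]/[C:4](=N/C)[O:2][CH:9]=[O:3]`. The step drawn here, read from left to right, is an addition of a carboxylic acid to a carbodiimide over a ring of six, giving the O-acylisourea. What sits at C4? Two nitrogens, each joined to it by a double bond, and nothing else: this is the central carbon of the carbodiimide, with a propyl group on N7 and a methyl group on the other nitrogen. And the partner? It is formic acid: C9 bears one hydrogen, a double bond to O2 and a single bond to O3, and O3 bears H3. C9 carries no carbon group. What stands on the right? One molecule, holding all the atoms of both partners. In it N7 carries the propyl group, the former H3 and C4; C4 carries O2 and its two nitrogens; and O2 is joined to C9, the formyl carbon, which ends in O3. Which bonds are new? N7-H3 forms and C4-O2 forms. Which bond is gone? O3-H3 breaks, and H3 passes from O3 to N7. And the bonds whose drawn order changes? N7-C4 drops to a single bond, O2-C9 drops to a single bond, and C9-O3 rises to a double bond.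

The comparison is of electronic energies in the gas phase; by reaction energy is meant the difference between the separate, relaxed molecules of the two sides; one set of geometries, optimised at B3LYP-D3(BJ)/def2-SVP, serves both levels. At B3LYP-D3(BJ)/def2-SVP this step's reaction energy is -20.3 kcal/mol; at ωB97M-V/def2-TZVP it is -17.6 kcal/mol: the reaction energy shifts by +2.7 kcal/mol. Over 71 counted steps of this class, the same change of level shifts the reaction energy by +2.2 kcal/mol in the median, by +1.9 kcal/mol to +3.1 kcal/mol in eight of ten; this step is not among those counted; it lies inside that span. As to a further step of the class, its reaction energy at B3LYP-D3(BJ)/def2-SVP plus 2.2 kcal/mol stands for the one at ωB97M-V/def2-TZVP, allowing 0.9 kcal/mol, as far as that span reaches from the median; what the margin covers is the shift's spread among the counted steps, not the error of either level. For this step the rule yields -20.3 kcal/mol plus 2.2 kcal/mol, that is -18.1 kcal/mol; at ωB97M-V/def2-TZVP the calculation gives -17.6 kcal/mol; the two values lie 0.5 kcal/mol apart, inside the margin; without the median shift the two values lie 2.7 kcal/mol apart.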